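I start with what is drawn. One partner is `[CH2-:8]/[O+:4]=[CH:3]\C`: O4 carries the formal positive charge, C8 is a methylene end with the formal negative charge, and C3 bears a methyl group. The other partner is `[CH2:1]=[CH:6]Cl`: C6 bears the chlorine, C1 is a plain methylene end. The product `C[C@@H:3]1[O:4][CH2:8][CH2:1][C@H:6]1Cl` is a five-membered ring ether with the methyl group and the chlorine on neighbouring carbons. I write the bond changes down. C3-C6 forms. C8-C1 forms. The shape at the saddle point is endo.

How high is the climb? The forecaster reasoned that such a three-atom dipole is very reactive toward plain alkenes. It thought the methyl group would add a slight cost. A positive but slight barrier was therefore expected. For the reaction energy the forecaster argued that a charge-separated species becomes a neutral saturated ether. It reasoned that two pi bonds are traded for two sigma bonds, so a strong release of energy was expected.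

Now I need a convention: barriers are counted from the separated molecules; unless something else is named they are given in electronic energy, in the gas phase, at ωB97M-V/def2-TZVP//B3LYP-D3(BJ)/def2-SVP. For this saddle point the calculation gives a barrier in electronic energy above the separated molecules at ωB97M-V/def2-TZVP//B3LYP-D3(BJ)/def2-SVP in the gas phase that comes to -4.8 kcal/mol. The blind forecast of 5.5 kcal/mol for the barrier in electronic energy above the separated molecules at ωB97M-V/def2-TZVP//B3LYP-D3(BJ)/def2-SVP in the gas phase came out 10.3 kcal/mol too high.

I change the starting point of the count. From the other zero I find a barrier in electronic energy above the complex of the two partners at ωB97M-V/def2-TZVP//B3LYP-D3(BJ)/def2-SVP in the gas phase that comes to 0.1 kcal/mol. At the level of the geometry itself, counted from the complex of the two partners the barrier in electronic energy at B3LYP-D3(BJ)/def2-SVP in the gas phase is 6.0 kcal/mol higher than counted from the separated molecules. One caution: in a basis of this size each partner borrows the other's basis functions once the two are close, which lowers the complex and the transition state by a few kcal/mol against the separated molecules (basis-set superposition).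

Next I keep the geometries and swap the level. Keeping the structures of the saddle point and of the minima on both sides as B3LYP-D3(BJ)/def2-SVP gave them, the barrier in electronic energy above the separated molecules in the gas phase is -5.9 kcal/mol at B3LYP-D3(BJ)/def2-SVP, -6.7 kcal/mol at B3LYP-D3(BJ)/6-31G(d), -4.8 kcal/mol at M06-2X/def2-TZVP, -3.6 kcal/mol at ωB97X-D/def2-TZVP and -4.8 kcal/mol at ωB97M-V/def2-TZVP. Against the geometry's own level, in electronic energy in the gas phase, the change from B3LYP-D3(BJ)/def2-SVP to ωB97X-D/def2-TZVP//B3LYP-D3(BJ)/def2-SVP raises the barrier, counted from the separated molecules, by 2.3 kcal/mol.

Then the medium. Going from the gas phase to the SMD (solvation model based on density) continuum model of acetonitrile at B3LYP-D3(BJ)/def2-SVP, in electronic energy, lowers the barrier, counted from the separated molecules, by 1.2 kcal/mol. Going from the gas phase to a conductor-like polarizable continuum model of acetonitrile at B3LYP-D3(BJ)/def2-SVP, in electronic energy, moves the barrier, counted from the separated molecules, by 0.0 kcal/mol, which counts as about the same.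

The far side of the step remains. The ring closure comes with a reaction energy of -99.2 kcal/mol in electronic energy between the separate, relaxed molecules of the two sides at ωB97M-V/def2-TZVP//B3LYP-D3(BJ)/def2-SVP in the gas phase. On that energy, the blind forecast of -63.0 kcal/mol for the reaction energy in electronic energy between the separate, relaxed molecules of the two sides at ωB97M-V/def2-TZVP//B3LYP-D3(BJ)/def2-SVP in the gas phase came out 36.2 kcal/mol too high.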